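`C[C:8](=[O:5])[C:6](C)=[C:7](N)N`

Two amino groups sit on C7, and methyl groups sit on its neighbour C6 and on C8, the carbonyl carbon next to C6: `C[C:8](=[O:5])[C:6](C)=[C:7](N)N>>C[C:8]1=[C:6](C)[C:7](N)(N)[O:5]1`. A carbon-oxygen bond forms, a carbon-carbon single bond becomes a double bond, a carbon-carbon double bond becomes a single bond and a carbon-oxygen double bond becomes a single bond: this step and the other members of its class, steps that start from one molecule, taken from a public data set and computed anew, share this pattern of bonds. Membership goes by the changing bonds and by which of them share an atom, not by what else the molecule bears; the largest member has 9 non-hydrogen atoms. For someone who makes molecules, the reactant `C[C:8](=[O:5])[C:6](C)=[C:7](N)N` is an open-chain ketone whose carbonyl carbon C8 is bonded directly to C6, one end of the carbon-carbon double bond C6-C7. The carbonyl oxygen O5 and the diamino carbon C7 are the two ends of an open chain of four atoms, O5, C8, C6 and C7, and those ends are unbonded in the reactant. The molecule carries no ring and no formal charge as drawn. The step is an isomerisation: one molecule rearranges within itself, and nothing enters or leaves. The new bond C7-O5 forms between the two chain ends. C7-C6 drops to a single bond, C8-C6 rises to a double bond, and C8-O5 drops to a single bond. At the saddle point the reacting atoms form a ring of four atoms. The product `C[C:8]1=[C:6](C)[C:7](N)(N)[O:5]1` carries a new ring of four atoms, three carbons and one oxygen, with one double bond in the ring. C7 now bears both amino groups and O5 on a saturated carbon, and O5 is an ether oxygen linking C7 and C8. The geometries come from B3LYP-D3(BJ)/def2-SVP; the barriers, electronic energies in the gas phase, count from the minimum at the reactant end of the path. From B3LYP-D3(BJ)/def2-SVP to ωB97M-V/def2-TZVP this step's barrier goes from 38.2 kcal/mol to 34.1 kcal/mol: by -4.1 kcal/mol. For that change the class's median is -2.1 kcal/mol over 123 steps computed alike; eight of ten lie between -4.3 kcal/mol and -0.6 kcal/mol; this step lies inside that span. The class moves by -2.1 kcal/mol in the median, by less than its allowance; on a single step the median may help or not; the barrier at ωB97M-V/def2-TZVP of a next step computed alike is estimated by its barrier at B3LYP-D3(BJ)/def2-SVP with the class's median added, give or take 2.2 kcal/mol: it held in eight of ten or more of these steps. With nothing added this step's barriers at B3LYP-D3(BJ)/def2-SVP and at ωB97M-V/def2-TZVP lie 4.1 kcal/mol apart; the sum with the median, 36.1 kcal/mol, is 2.0 kcal/mol off, within the allowance. This step belongs to the 123 steps counted.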